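Student: Looking at `C=C/[CH:5]=[N+:8](/C)[CH2-:2].NC(=O)[CH:7]=[CH2:6]>>C=C[C@H:5]1[N:8](C)[CH2:2][C@@H:7](C(N)=O)[CH2:6]1`, which bonds have to be made and broken, and what is each molecule on the two sides?

Tutor: Two bonds have to be made, C5-C6 and C2-C7. The step drawn here, read from left to right, is a 1,3-dipolar cycloaddition of an azomethine ylide to an alkene. Take the left side one molecule at a time. The ylide `C=C/[CH:5]=[N+:8](/C)[CH2-:2]` is built around the chain C5, N8, C2. N8 carries a formal positive charge and a methyl group, and it is joined to C5 by a double bond and to C2 by a single bond. C2 is a methylene carbon with a formal negative charge, and C5 holds one hydrogen and a vinyl group. The alkene `NC(=O)[CH:7]=[CH2:6]` is acrylamide: C6 is its methylene end, and C7 holds one hydrogen and the carbamoyl group. The right side is one neutral molecule, `C=C[C@H:5]1[N:8](C)[CH2:2][C@@H:7](C(N)=O)[CH2:6]1`, a pyrrolidine whose five-membered ring runs N8, C2, C7, C6, C5. No bond has to be broken outright. C6-C7 drops to a single bond, the carbon-nitrogen double bond of the ylide is a single bond in the product, and both formal charges are gone. The vinyl group stands on ring atom C5, the carbamoyl group on ring atom C7 and the methyl group on N8, and C5 and C7 are stereocentres with the configurations as drawn.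

The comparison is of electronic energies in the gas phase; one set of geometries, optimised at B3LYP-D3(BJ)/def2-SVP, serves both levels; by reaction energy is meant the difference between the separate, relaxed molecules of the two sides. From B3LYP-D3(BJ)/def2-SVP to ωB97M-V/def2-TZVP this step's reaction energy goes from -64.1 kcal/mol to -71.3 kcal/mol: the reaction energy shifts by -7.2 kcal/mol. In this class, with 449 steps counted, the shift has its median at -6.9 kcal/mol; -8.5 kcal/mol to -5.0 kcal/mol holds eight of ten; among those counted, this step lies inside that span. As to a further step of the class, the estimate of the reaction energy at ωB97M-V/def2-TZVP is the value at B3LYP-D3(BJ)/def2-SVP less 6.9 kcal/mol; 1.9 kcal/mol is the margin, as far as that span reaches from the median; the margin tells how well the one level can stand in for the other in this class, not how accurate either is. This step by the rule: -64.1 kcal/mol less 6.9 kcal/mol comes to -71.0 kcal/mol; the value computed at ωB97M-V/def2-TZVP is -71.3 kcal/mol, a gap of 0.3 kcal/mol, inside the margin.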